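`Oc1ccc(/[C:10]([CH:6]=[CH2:11])=[CH:7]/[CH:3]=[CH:1]\[CH3:9])cc1>>Oc1ccc([C:10](=[CH:6]/[CH3:11])/[CH:7]=[CH:3]\[CH:1]=[CH2:9])cc1`

`CC/[C:10]([CH:6]=[CH2:11])=[CH:7]/[CH:3]=[CH:1]\[CH3:9]>>CC[C:10](=[CH:6]/[CH3:11])/[CH:7]=[CH:3]\[CH:1]=[CH2:9]`

As drawn, from left to right, either reaction is a [1,7]-sigmatropic hydrogen shift.

The single change between the two structures is the group on C10: the 4-hydroxyphenyl member carries there a benzene ring with a hydroxyl group para to C10, and the ethyl member carries a two-carbon chain. Each reactant is an open-chain triene. Its seven-carbon backbone runs C11, C6, C10, C7, C3, C1, C9, with double bonds at C6-C11, C7-C10 and C1-C3 and a methyl group at the C9 end; H9 is one of the hydrogens of that methyl group. In both members the C9-H9 bond breaks and the H9-C11 bond forms. C9-C1, C3-C7 and C10-C6 each rises to a double bond; C1-C3, C7-C10 and C6-C11 each drops to a single bond. C10 forms no bond to H9. It is separated from C11 by C6, and from C9 by C7, C3 and C1. So the varied group sits neither on a carbon that exchanges H9 nor next to one. Each product is again an open-chain triene, now with a terminal methylene at C9 and a methyl group at C11 that holds H9, and the varied group remains on C10.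

Both kinds of energy rest on the geometries computed at B3LYP-D3(BJ)/def2-SVP, and the harmonic frequencies are computed there too; two barriers that lie 1.0 kcal/mol or less apart count as too close to call; the numbers compared are barriers at B3LYP-D3(BJ)/def2-SVP in the gas phase; the zero of both barriers is the reactant at its lowest located minimum; a zero-point-corrected energy holds the electronic energy and the zero-point energy of the harmonic vibrations.

In electronic energy, the 4-hydroxyphenyl member has a barrier of 21.8 kcal/mol and the ethyl member one of 22.9 kcal/mol; between the two lies a gap of 1.1 kcal/mol, the 4-hydroxyphenyl member being the lower.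

In the zero-point-corrected energy one finds a barrier of 19.5 kcal/mol for the 4-hydroxyphenyl member and of 20.4 kcal/mol for the ethyl member, a gap of 0.9 kcal/mol: too close to call.

From electronic energy to the zero-point-corrected energy the 4-hydroxyphenyl member's barrier moves by -2.3 kcal/mol and the ethyl member's by -2.5 kcal/mol; taken as the ethyl member's barrier less the 4-hydroxyphenyl member's, the gap is +1.1 kcal/mol in electronic energy and +0.9 kcal/mol in the zero-point-corrected energy, a move of 0.2 kcal/mol.

Across 164 counted pairs of 66 reactions in this class, 2.6 kcal/mol is the median size of a barrier's move and 0.1 kcal/mol that of a gap's; eight of ten gaps move by 0.2 kcal/mol or less; 102 of the pairs have a gap that is called in electronic energy: in the zero-point-corrected energy the order is kept in 97 of these, turned round in none and too close to call in 5; this pair is one of those counted.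

For a further pair of this class, the gap in the zero-point-corrected energy is estimated as the gap in electronic energy, plus or minus 0.2 kcal/mol in eight cases of ten; the barriers themselves move at least twice as far: 2.6 kcal/mol in the median against 0.1 kcal/mol; none of these numbers says how accurate the harmonic treatment is.

Here the gap moves by 0.2 kcal/mol and so lies within the 0.2 kcal/mol that eight of ten keep; the order of the two is called in electronic energy and too close to call in the zero-point-corrected energy.

How often such an estimate holds was counted on some computed cases of the class; for further cases it may hold less often.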